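The reaction as drawn is `CO[C:7](OC)=[C:3]=O.C[C:5]#[CH:9]>>CO[C:7]1(OC)[C:3](=O)[C:5](C)=[CH:9]1`. In the ketene `CO[C:7](OC)=[C:3]=O`, C7 carries two methoxy groups, each joined to it through oxygen, and is double-bonded to C3. C3 stands between C7 and the ketene oxygen: it has these two neighbours, a double bond to each, and bears neither hydrogen nor any carbon group. In the alkyne `C[C:5]#[CH:9]`, the two ends of the triple bond C5-C9 differ: C5 bears a methyl group and C9 a hydrogen. The step drawn here, read from left to right, is a [2+2] cycloaddition of a ketene with an alkyne to a cyclobutenone.

Two bonds form, and each joins a carbon of the ketene to a carbon of the alkyne. C7-C9 links the carbon with the two methoxy groups to the alkyne end with the hydrogen. C3-C5 links the carbon that bears the ketene oxygen to the alkyne end with the methyl group. Of the two ways of pairing the ends of these molecules, this is the one drawn. No bond breaks outright as drawn. C7-C3 drops to a single bond, and C5-C9, a triple bond in the alkyne, is a double bond in the product. That product, `CO[C:7]1(OC)[C:3](=O)[C:5](C)=[CH:9]1`, contains a new four-membered ring of carbon atoms, running C7, C3, C5, C9. In it, C7 bears the two methoxy groups, C3 is a ring carbonyl carbon, and the ring double bond carries the methyl group on C5 and the hydrogen on C9.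

On geometries from B3LYP-D3(BJ)/def2-SVP throughout: electronic energies in the gas phase, with barriers from the separated molecules. +3.0 kcal/mol: by so much this step's barrier moves from B3LYP-D3(BJ)/def2-SVP, 9.5 kcal/mol, to B3LYP-D3(BJ)/def2-TZVP, 12.5 kcal/mol. For that change the class's median is +2.9 kcal/mol over 51 steps computed alike; eight of ten lie between +2.2 kcal/mol and +3.8 kcal/mol; this step lies inside that span. What to allow for on a next step of this class computed alike: 0.9 kcal/mol around the barrier at B3LYP-D3(BJ)/def2-SVP with the class's median added, as in eight of ten or more of these steps. For this step the sum is 12.4 kcal/mol and the barrier at B3LYP-D3(BJ)/def2-TZVP 12.5 kcal/mol: 0.1 kcal/mol apart, within the allowance; without the median added the miss is 3.0 kcal/mol; this step is itself among the 51 steps counted.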